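The bonds to track in `O=[C:3]=[CH:2]Br.CC(C)[CH:8]=[O:7]>>CC(C)[C@@H:8]1[C@@H:2](Br)[C:3](=O)[O:7]1` are C2-C8, C3-O7, C2-C3 and C8-O7. C2-C8 forms and C3-O7 forms; C2-C3 drops to a single bond and C8-O7 drops to a single bond. So two bonds form, and nothing leaves: every atom of the two partners ends up in the product.

Now the partners, one at a time. `O=[C:3]=[CH:2]Br` is a ketene. C3 is its middle carbon, double-bonded to the carbonyl oxygen on one side and to C2 on the other, and C2 carries the bromine and one hydrogen. `CC(C)[CH:8]=[O:7]` is an aldehyde. C8 is its carbonyl carbon, holding one hydrogen and an isopropyl group, and O7 is its oxygen.

Each new bond joins one atom of the ketene to one atom of the aldehyde: carbon to carbon at C2-C8, carbon to oxygen at C3-O7. Note to self: the ketene has two double bonds and only the one to C2 is involved. The one from C3 to its oxygen stays as drawn, and that oxygen ends up outside the ring.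

Walk the product, `CC(C)[C@H:8]1[O:7][C:3](=O)[C@@H:2]1Br`, atom by atom: C2 to C3, C3 to O7, O7 to C8, C8 back to C2. That is a four-membered ring, a lactone, with C3 as its carbonyl carbon. No hydrogen moves: the one on C2 and the one on C8 stay where they are. The bromine stays on C2 and the isopropyl group stays on C8. Neither C2 nor C8 is a stereocentre in the partners. Each is one in the product as drawn, with four different groups on it.

No structure was relaxed in a solvent: each number there rests on single points at the gas-phase geometries and is set against the gas phase; energies are electronic, at B3LYP-D3(BJ)/def2-SVP, the barrier counted from the complex of the two partners; 0.5 kcal/mol or less counts as about the same.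

In the calculation, the step has a barrier of 20.4 kcal/mol in the gas phase.

For acetonitrile, the conductor-like model lowers the barrier by 2.4 kcal/mol; SMD lowers it by 3.2 kcal/mol.

For toluene, the conductor-like model lowers the barrier by 1.2 kcal/mol; SMD lowers it by 1.6 kcal/mol.

In the conductor-like model the barrier comes out 1.2 kcal/mol lower in acetonitrile than in toluene.

By charge is meant the IAO charge.

The labelled atoms are C2 and C3 of the ketene and C8 and O7 of the aldehyde: C2-C8 forms, C3-O7 forms, C2-C3 drops to a single bond and C8-O7 drops to a single bond.

The labelled atoms bear about as much charge, whatever its sign, at the transition state as at the reactant end of the path.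

Of every 100 steps computed alike whose labelled atoms bear about as much charge, signs aside, at the transition state, acetonitrile in the conductor-like model lowers the barrier in 51, leaves it about the same in 33 and raises it in 16: this step is one of the 51 with the lower barrier; in SMD acetonitrile lowers this step's barrier.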